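The question: how high is the barrier of the step `C=C[N:9]([NH2:6])[C:1](C)(C)[NH2:4]>>[H]/[N:6]=[N+:9](\C=C)[C-:1](C)C.[NH3:4]`, and how do the changing bonds stand at its top?

The forecaster pictured a concerted loss of ammonia from C1. It reasoned that the amino group on C1 would depart as C1-N4 stretched, and it reasoned that H6 would pass from N6 to N4 at the same time. N4 would then leave as neutral ammonia.

As drawn, C1 carries two methyl groups and the amino group of N4, and it is bonded to N9, which also bears the vinyl group and the amino nitrogen N6. The drawn product has a formal positive charge on N9 and a formal negative charge on C1.

The forecaster judged the electronic demands of that product to be severe. It reasoned that the vinyl group would do little for the positive charge, and it mistakenly thought that nothing would help the negative charge on C1, though in this azomethine imine that charge is delocalised onto N6. The forecaster argued that ammonia would be a poor leaving group here because the proton would reach N4 only as the bond broke. It expected the two methyl groups on C1 to push the barrier up. The forecaster concluded that so endothermic and charge-separating an elimination should have a late transition state. The proton should then stand closer to N4 than to N6. N4-H6 should look like a slightly stretched amine bond, and N6-H6 should be clearly longer.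

Now the calculation. Energies are given in electronic energy at ωB97M-V/def2-TZVP//B3LYP-D3(BJ)/def2-SVP in the gas phase, unless something else is named, and a barrier is counted from the minimum at the reactant end of the path. The step carries a 53.6 kcal/mol barrier in electronic energy above the minimum at the reactant end of the path at ωB97M-V/def2-TZVP//B3LYP-D3(BJ)/def2-SVP in the gas phase. The blind forecast of 48.0 kcal/mol for the barrier in electronic energy above the minimum at the reactant end of the path at ωB97M-V/def2-TZVP//B3LYP-D3(BJ)/def2-SVP in the gas phase came out 5.6 kcal/mol too low. The step as a whole comes with a reaction energy of 31.8 kcal/mol in electronic energy between the minima at the two ends of the path at ωB97M-V/def2-TZVP//B3LYP-D3(BJ)/def2-SVP in the gas phase.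

Next come the three bonds that form or break, beginning with the one that gives up the proton. The optimised structures have N6-H6 measuring 1.03 Å at the reactant end of the path and N6-H6 measuring 1.55 Å at the transition state. The forecast of 1.40 Å for N6-H6 came out 0.15 Å too short. On the receiving side stand N4-H6 measuring 1.03 Å at the product end of the path and N4-H6 measuring 1.12 Å at the transition state. The forecast of 1.18 Å for N4-H6 came out 0.06 Å too long, which counts as a hit. The bond between C1 and N4 breaks in this step. Its geometry shows C1-N4 measuring 1.47 Å at the reactant end of the path and C1-N4 measuring 1.91 Å at the transition state.

The motion across the top is a single mode, and the optimised structure has a single imaginary frequency of 587i cm-1. N6-H6 makes up 57% of the stretching of the three forming and breaking bonds in the imaginary mode, and C1-N4 makes up 25% of the stretching of the three forming and breaking bonds in the imaginary mode. N4-H6 makes up 18% of the stretching of the three forming and breaking bonds in the imaginary mode.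

What of the electrons in these bonds? By bond order is meant the Wiberg bond order in the IAO basis, by charge the IAO charge, at B3LYP-D3(BJ)/def2-SVP. The three reacting bonds carry an N4-H6 bond order of 0.65 at the transition state, a C1-N4 bond order of 0.49 and an N6-H6 bond order of 0.27. Beside them stands a C1-N9 bond order of 1.23. The nitrogen that gives up the proton appears as N6 with a charge of -0.45 e at the reactant end of the path and N6 with a charge of -0.68 e at the transition state.

How far has each bond come? N4-H6 has covered 74% of the way to its product bond order, and N6-H6 has covered 75% of the way to its product bond order. C1-N4 has covered 51% of the way to its product bond order, and on average the three forming and breaking bonds stand at 67% of their change in bond order. The calculation assigns a synchronicity of 0.88 at the transition state, and along the path the bonds change in one stage. The blind forecast that the transition state would be late holds: the saddle point is late.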